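Student: In `N[C:4]1=[C:8]([CH2:5][CH:6]=O)C1>>N[C:4]1([CH:6]=O)C[C:8]1=[CH2:5]`, what actually changes, and how hard is the step?

Tutor: Begin with the bonds. C4-C6 forms and C6-C5 breaks. Those two changes say that the formyl carbon C6 leaves the methylene carbon C5 of the side chain and becomes attached to the ring carbon C4. Two neighbouring bonds adjust as well: C8-C5 rises to a double bond, and C4-C8 drops to a single bond. The reactant `N[C:4]1=[C:8]([CH2:5][CH:6]=O)C1` is a three-membered ring with a double bond inside it; the product `[CH2:5]=[C:8]1C[C:4]1(N)[CH:6]=O` keeps the three-membered ring but carries the double bond outside, to a terminal methylene group. The reacting atoms C4, C8, C5 and C6 make up a ring of four at the saddle point.

Now look at what sits on these atoms. C4 bears the amino group, and in the product it holds four substituents that are all different from hydrogen. C6 carries the carbonyl oxygen and one hydrogen. C5 is a methylene carbon in both drawings.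

That leaves several open questions. How tightly is C6 held by each of its two carbon partners at the saddle point? Which of the two bonds has come further? How high is the barrier, and which side lies lower in energy?

Take the distances first. For the geometry, the calculation gives C4-C6 at 1.88 Å and C6-C5 at 1.92 Å at the transition state. To judge how far each bond has come we need a yardstick: bond orders are Wiberg bond orders in the IAO basis and charges are IAO charges, at B3LYP-D3(BJ)/def2-SVP on the data set's geometries. On that yardstick, C4-C6 stands at 45% of its change in bond order at the transition state, and C6-C5 stands at 49% of its change in bond order. Comparing the two shares, C6-C5 and C4-C6 are about equally far along at the transition state. The flanking bonds are caught between their drawn values, with a bond order of 1.26 for C8-C5 at the transition state and a bond order of 1.16 for C4-C8. As for which side the saddle point looks like, the transition state is central.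

How is charge spread over the carbon that changes partners and the carbon it leaves? The calculation gives a charge of 0.24 e on C6 at the transition state and a charge of -0.34 e on C5.

Now the energies, and a word on the convention before any value: barriers are counted from the reactant as the data set optimised it on its own; unless something else is named they are given in electronic energy, in the gas phase, at B3LYP-D3/TZVP. The energies are the RGD1 data set's own, at B3LYP-D3/TZVP; the set assigned the saddle point to this reaction with a trained classifier and reports no path followed from it at a DFT level; bond orders and charges are ours, at B3LYP-D3(BJ)/def2-SVP on the data set's geometries. For the forward step the calculation gives a barrier of 51.7 kcal/mol in electronic energy at B3LYP-D3/TZVP in the gas phase (above the reactant as the data set optimised it on its own). Comparing the two sides, it gives a reaction energy of -9.2 kcal/mol in electronic energy at B3LYP-D3/TZVP in the gas phase (between the molecules of the two sides, each as the data set optimised it on its own). For the way back, the calculation gives a reverse barrier of 60.9 kcal/mol in electronic energy at B3LYP-D3/TZVP in the gas phase (above the product as the data set optimised it on its own).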